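`C/[N:4]=[CH:7]/N.N/[CH:9]=[CH:5]/O`

Four reacting atoms, N4, C7, C9 and C5, form the ring at the saddle point of this step: `C/[N:4]=[CH:7]/N.N/[CH:9]=[CH:5]/O>>C[N:4]1[CH:7](N)[CH:9](N)[CH:5]1O`. The partner on the left brings N4 and C7, joined by a double bond as drawn, with a methyl group on N4 and an amino group on C7. The partner on the right brings C9 and C5, also joined by a double bond as drawn, with an amino group on C9 and a hydroxyl group on C5. Two bonds form, C7-C9 and N4-C5. C5-C9 drops to a single bond, and C7-N4 drops to a single bond. The product as drawn is a ring of four atoms, closed through N4, C7, C9 and C5, and each of the four ring atoms named above keeps the group it carried.

The saddle point and the minima on both sides were optimised at B3LYP-D3(BJ)/def2-SVP, and every other level in this discussion is a single point on those structures. A barrier for this step is always a barrier at some level, and the number cannot be quoted apart from its level. Three questions are open. How high is the barrier at the level of the optimisation? What does each of the other levels give for the same saddle point and the same separated molecules? By how much does each of those numbers differ from the first?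

The level is B3LYP-D3(BJ)/def2-SVP in the gas phase and the energies are given in electronic energy, unless something else is named; a barrier is counted from the separated molecules. For the step as drawn, the calculation arrives at a barrier in electronic energy above the separated molecules at B3LYP-D3(BJ)/def2-SVP in the gas phase that comes to 54.3 kcal/mol. Three further calculations stand beside this one, taken here in the order of their names. The first of them yields a barrier in electronic energy above the separated molecules at B3LYP/def2-SVP//B3LYP-D3(BJ)/def2-SVP in the gas phase that comes to 61.2 kcal/mol. The second, with another functional and another basis set, yields a barrier in electronic energy above the separated molecules at M06-2X/def2-TZVP//B3LYP-D3(BJ)/def2-SVP in the gas phase that comes to 57.4 kcal/mol. The third, with a further functional on that same basis set, comes out with a barrier in electronic energy above the separated molecules at ωB97M-V/def2-TZVP//B3LYP-D3(BJ)/def2-SVP in the gas phase that comes to 57.0 kcal/mol.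

Now the differences, level by level, in the same order. Set against B3LYP-D3(BJ)/def2-SVP, B3LYP/def2-SVP//B3LYP-D3(BJ)/def2-SVP raises the barrier, counted from the separated molecules, by 7.0 kcal/mol, both in electronic energy in the gas phase. For the second calculation, set against B3LYP-D3(BJ)/def2-SVP, M06-2X/def2-TZVP//B3LYP-D3(BJ)/def2-SVP raises the barrier, counted from the separated molecules, by 3.1 kcal/mol, both in electronic energy in the gas phase. For the third, set against B3LYP-D3(BJ)/def2-SVP, ωB97M-V/def2-TZVP//B3LYP-D3(BJ)/def2-SVP raises the barrier, counted from the separated molecules, by 2.7 kcal/mol, both in electronic energy in the gas phase.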